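`O=[c:2]1[o:5][c:6](-c2ccc(-c3cc(F)cc(F)c3)o2)[n:7][s:1]1>>O=[C:2]=[O:5].Fc1cc(F)cc(-c2ccc([C:6]#[N+:7][S-:1])o2)c1`

`O=[c:2]1[o:5][c:6](-c2ccc(-c3ccco3)o2)[n:7][s:1]1>>O=[C:2]=[O:5].c1coc(-c2ccc([C:6]#[N+:7][S-:1])o2)c1`

The two reactions drawn here belong to one class: read from left to right, each is a loss of carbon dioxide from a 1,3,4-oxathiazol-2-one to a nitrile sulfide.

Same in both: a five-membered ring with a furan ring attached. Walking round the five-membered ring gives S1, C2, O5, C6, N7, and N7 is bonded back to S1. C2 is the carbonyl carbon, between S1 and O5. C6 stands between O5 and N7 and carries the furan ring, attached through a furan carbon next to the furan oxygen.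

Reacting bonds, the same for both: two bonds break, C6-O5 and S1-C2, and no bond forms between atoms that start unbonded. C2-O5 rises to a double bond. C6-N7 is drawn as a triple bond in the product. Products: carbon dioxide, made of C2, O5 and the carbonyl oxygen, plus the nitrile sulfide, where N7 has a formal plus charge and S1, now terminal, a formal minus charge. The furan ring stays on C6.

The one change is the group on the other furan carbon next to the furan oxygen. In the 3,5-difluorophenyl member that group is a phenyl ring with two fluorines; in the 2-furyl member it is a second furan ring, joined through a carbon next to its oxygen. In both, the group stands on no reacting atom and next to none: the first furan ring lies between it and C6.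

The numbers compared are electronic energies at B3LYP-D3(BJ)/def2-SVP; two barriers that lie 1.0 kcal/mol or less apart count as too close to call; the two barriers have the same kind of zero: the reactant at its lowest located minimum; both media use one set of geometries, optimised in the gas phase.

In the gas phase one finds a barrier of 35.4 kcal/mol for the 3,5-difluorophenyl member and of 34.8 kcal/mol for the 2-furyl member: the two lie 0.6 kcal/mol apart, too close to call.

In a conductor-like polarizable continuum model of acetonitrile the calculation gives 35.4 kcal/mol for the 3,5-difluorophenyl member and 33.9 kcal/mol for the 2-furyl member, a gap of 1.5 kcal/mol with the 2-furyl member as the lower.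

The 3,5-difluorophenyl member's barrier moves by 0.0 kcal/mol from the gas phase to the conductor-like model of acetonitrile, the 2-furyl member's by -0.9 kcal/mol; the gap between the two, counted as the 2-furyl member's barrier less the 3,5-difluorophenyl member's, changes from -0.6 kcal/mol to -1.5 kcal/mol, by 0.9 kcal/mol.

For the 189 pairs counted in this class, which 157 reactions make up, 1.1 kcal/mol is the median size of a barrier's move and 0.5 kcal/mol that of a gap's; eight of ten gaps move by 1.3 kcal/mol or less; where the gap is called in the gas phase, in 73 pairs, the order holds in the conductor-like model of acetonitrile in 51, turns in none and is too close to call in 22; the count takes in this pair too.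

When a further pair of the class is taken up, what the gap is in the gas phase serves as the estimate in the conductor-like model of acetonitrile, and eight of ten stay within 1.3 kcal/mol of that; against a gap's 0.5 kcal/mol, a barrier's own median move is 1.1 kcal/mol: twice as much or more; these numbers leave aside how near the continuum model comes to the truth.

With 0.9 kcal/mol, the move of this pair's gap lies within the allowance of 1.3 kcal/mol; the order of the two is too close to call in the gas phase and called in the conductor-like model of acetonitrile, with the 2-furyl member the lower.

How often such an estimate holds was counted on some computed cases of the class; for further cases it may hold less often.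

With the geometries unchanged, a better level, ωB97M-V/def2-TZVP, gives gas-phase barriers of 43.9 kcal/mol for the 3,5-difluorophenyl member and 42.6 kcal/mol for the 2-furyl member.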